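`F[C:1]([CH:4]=[CH2:3])=[CH2:5].O=C1OCC[C:6]1=[CH2:9]`

New bonds: C3-C9 and C5-C6 form, both carbon-carbon single bonds. No bond breaks outright. C4-C1 rises to a double bond, and C3-C4, C1-C5 and C9-C6 each drop to a single bond. The whole change, labelled: `F[C:1]([CH:4]=[CH2:3])=[CH2:5].O=C1OCC[C:6]1=[CH2:9]>>O=C1OCC[C@@:6]12[CH2:5][C:1](F)=[CH:4][CH2:3][CH2:9]2`.

Now the partners, one at a time. The diene is `F[C:1]([CH:4]=[CH2:3])=[CH2:5]`, a four-carbon chain with two double bonds. C5 and C3 are its methylene ends, and C1 and C4 are its inner carbons. C1 carries a fluorine and C4 carries one hydrogen. The fluorine is the diene's one substituent, and it sits next to C5.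

The other molecule is `O=C1OCC[C:6]1=[CH2:9]`, a lactone with a five-membered ring: the carbonyl carbon, the ring oxygen, two methylene carbons and C6. C6 is the ring carbon right next to the carbonyl, and it holds C9 outside the ring by a double bond. C6 has no hydrogen on it. C9 is a bare methylene end with two hydrogens. Worth remembering: the carbonyl group hangs on C6, and nothing but hydrogen hangs on C9.

The product is `O=C1OCC[C@@:6]12[CH2:5][C:1](F)=[CH:4][CH2:3][CH2:9]2`, a spiro compound. C6 is the one atom shared by the lactone and a new six-membered carbocycle. Going round the new ring: C6, C5, C1, C4, C3, C9, then back to C6. The lactone ring comes through intact, and the carbonyl carbon is now attached to the spiro carbon. The fluorine stays on C1, which is now an alkene carbon of the new ring, with C4 as its partner and the one alkene hydrogen on C4. C5 alone separates C1 from C6. C3, C5 and C9 are all ring methylenes now. C6 is drawn with one configuration.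

As drawn, this reaction is a Diels-Alder reaction; a card of that class is counted over 39 such reactions that we have computed ourselves, each with a path that joins its two ends; all of them are computed here along the path that puts the dienophile's carbonyl, cyano or nitro group exo (away from the diene's inner carbons) and places the carbon that bears it 1,3 to the diene's substituted carbon on the new ring, and pair a 2-substituted open-chain diene with a 1,1-disubstituted alkene. At ωB97M-V/def2-TZVP//B3LYP-D3(BJ)/def2-SVP in the gas phase, all energies are electronic; a barrier counts from the separated molecules. The card's barriers have a median of 17.6 kcal/mol; eight of ten lie between 15.8 kcal/mol and 18.5 kcal/mol. The card's test on itself: each member is left out in turn and given the median of the others; the mean absolute error is 1.0 kcal/mol, and 90% of the estimates lie within two kcal/mol. The card's estimate for this reaction, made without it, comes to 17.6 kcal/mol. Its calculated barrier is 18.0 kcal/mol. That lies inside the span of the card's middle eight tenths. The estimate came out 0.4 kcal/mol too low, a miss smaller than the card's mean error of 1.0 kcal/mol. At the saddle point, for C3-C9 eight of ten of the card's reactions have 1.99 Å to 2.11 Å, the card estimates 2.05 Å, and the calculation gives 2.09 Å; for C5-C6 eight of ten of the card's reactions have 2.45 Å to 2.64 Å, the card estimates 2.55 Å, and the calculation gives 2.47 Å. As judged by how far its bonds have changed, the saddle point is early.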